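`C[c:3]1c(N)c[o:7][cH:8]1`

The bonds change within a ring of three atoms at the saddle point: H8, C8 and C3. In the reactant `C[c:3]1c(N)c[o:7][cH:8]1`, H8 stands on C8, the ring carbon next to O7, and C3 is the neighbouring ring carbon that bears the methyl group. In the product `C[C@@H:3]1C(N)=C[O+:7]=[C-:8]1`, the former H8 stands on C3. The step is thus a shift of a hydrogen atom between two adjacent carbons: C8-H8 breaks and C3-H8 forms. As drawn, the product carries a formal negative charge on C8 and a formal positive charge on O7, and C3 has become a stereocentre with four single bonds. The amino group and the methyl group keep their places throughout.

The saddle point and the minima on both sides of it were optimised at B3LYP-D3(BJ)/def2-SVP; the two other levels considered are single points on those geometries. What is open is a matter of numbers. How high is the climb for this hydrogen shift? What does the product cost against the reactant? And how much does each answer depend on the level chosen for the energy?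

A convention comes before any energy: unless something else is named, an energy here is an electronic energy at B3LYP-D3(BJ)/def2-SVP in the gas phase, and a barrier is counted from the minimum at the reactant end of the path. For the climb, the calculation gives the following account: on the geometries optimised at B3LYP-D3(BJ)/def2-SVP, the saddle point's and those of the minima on both sides, the barrier in electronic energy above the minimum at the reactant end of the path in the gas phase comes to 69.9 kcal/mol at B3LYP/def2-SVP, 67.7 kcal/mol at M06-2X/def2-TZVP and 69.8 kcal/mol at B3LYP-D3(BJ)/def2-SVP.

The reaction energies form a separate question. At the geometry's own level the calculation gives a reaction energy of 59.1 kcal/mol in electronic energy between the minima at the two ends of the path at B3LYP-D3(BJ)/def2-SVP in the gas phase. The same functional with the correction term left out yields a reaction energy of 59.4 kcal/mol in electronic energy between the minima at the two ends of the path at B3LYP/def2-SVP//B3LYP-D3(BJ)/def2-SVP in the gas phase. The third level yields a reaction energy of 57.9 kcal/mol in electronic energy between the minima at the two ends of the path at M06-2X/def2-TZVP//B3LYP-D3(BJ)/def2-SVP in the gas phase.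

What remains is the shift of the barrier against the geometry's own level, taken in the same order. According to the calculation, going from B3LYP-D3(BJ)/def2-SVP to B3LYP/def2-SVP//B3LYP-D3(BJ)/def2-SVP, in electronic energy in the gas phase, moves the barrier, counted from the minimum at the reactant end of the path, by 0.0 kcal/mol, which counts as about the same. For the other functional and basis set, going from B3LYP-D3(BJ)/def2-SVP to M06-2X/def2-TZVP//B3LYP-D3(BJ)/def2-SVP, in electronic energy in the gas phase, lowers the barrier, counted from the minimum at the reactant end of the path, by 2.1 kcal/mol.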